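`[CuH:3]<-1<-2(<-[P](C(C)C)(C(C)C)CC[P]1(C(C)C)C(C)C)<-[CH:2](=[CH2:4]2)[C@@](C)(/C=C/c1cc2[nH]c(oc2cc1)=S)CCC=C(C)C`

Much of this complex passes through the step untouched: the chelate ring on copper keeps both phosphorus atoms bonded to the metal, and the fully substituted carbon bonded to C2 keeps its methyl group, its chain ending in a dimethyl-substituted alkene, and its alkenyl arm ending in a fused bicyclic ring system with a thione. The change is confined to the metal and the terminal alkene, as the drawing sets out: `[CuH:3]<-1<-2(<-[P](C(C)C)(C(C)C)CC[P]1(C(C)C)C(C)C)<-[CH:2](=[CH2:4]2)[C@@](C)(/C=C/c1cc2[nH]c(oc2cc1)=S)CCC=C(C)C>>[Cu:3]<-1([CH2:4][CH2:2][C@@](/C=C/c2cc3[nH]c(oc3cc2)=S)(CCC=C(C)C)C)<-[P](C(C)C)(CC[P]1(C(C)C)C(C)C)C(C)C`. Arrows mark ligand atoms that lend electrons to the metal, and neighbouring carbons with arrows are held side-on as one unit. In the starting complex Cu3 holds bis(diisopropylphosphino)ethane, and the same copper also holds H3 and the terminal alkene C2-C4, whose inner carbon C2 bears the fully substituted carbon. The step is the shift of a hydride from copper to the inner carbon of a bound alkene. As drawn, C2-H3 forms, and Cu3-H3 and Cu3-C2 break. OrbMol v2 (a neural network potential) provided the energies and geometries; the potential was trained to reproduce ωB97M-V/def2-TZVPD, and a small network, taught at that level on copper hydride insertions that leave copper on the inner carbon and on like steps at other metals, but on none that leave copper on the end carbon, corrected both geometries and energies. The drawing leaves several matters open. Which end of the alkene receives H3? The direction of addition was set by the drawing and not found by the calculation, and the direction with Cu3 on C2 is not covered here. Does another group, such as the second alkene or the thione, react in its place? No other reactive group of the molecule was tested. Which spin state does the complex occupy? The complex was treated as a singlet throughout. The shape of the step can now be followed through the bonds around the metal. Cu3-H3 is 1.59 Å before the step and 1.62 Å in the transition structure, and before the step Cu3-C2 is 2.16 Å, at the transition state 2.11 Å. Before the step C2-C4 is 1.36 Å, at the transition state 1.42 Å, and at the saddle point C2-H3 stands at 1.67 Å. After the step, Cu3 holds C4 by a single bond, C2 carries the former H3, and C2-C4 is a saturated link. No bond lengths are given for the end, as too few were checked. Gas-phase electronic energy is meant, measured from the starting minimum. On this scale this step carries a barrier of 10.7 kcal/mol. The path started from a single starting conformer. The end lies 13.9 kcal/mol below the start, and the same profile gives 24.6 kcal/mol for the reverse step. Zero-point energy is missing from the electronic energies, and a hydrogen moves in this step. Only this step of the cycle was calculated.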